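`C/[N:2]=[N+:1](\C)[N-:8]C(=O)C(F)(F)F.Cl[C:9]#[CH:7]>>C[N:2]1[N:1](C)[N:8](C(=O)C(F)(F)F)[CH:7]=[C:9]1Cl`

`C/[N:2]=[N+:1](\C)[N-:8]c1ccc(Br)cc1.Cl[C:9]#[CH:7]>>C[N:2]1[N:1](C)[N:8](c2ccc(Br)cc2)[CH:7]=[C:9]1Cl`

Taken from left to right as drawn, the one reaction is a 1,3-dipolar cycloaddition of an azimine to an alkyne and so is the other.

Same in the trifluoroacetyl member and the 4-bromophenyl member: the left-hand side holds two molecules, an azimine and chloroacetylene, and the right-hand side holds one ring. The azimine is an open chain of three nitrogens, N2, N1 and N8. N2 carries a methyl group and is double-bonded to N1; N1 carries a methyl group and a formal plus charge; N8 carries a formal minus charge. In chloroacetylene, C9 bears the chlorine, C7 bears the hydrogen, and the two are triple-bonded. The right-hand side is a five-membered ring of N2, N1, N8, C7 and C9, with no formal charges. It has two bonds that the left-hand side lacks: N2-C9 forms and N8-C7 forms. Nothing breaks outright as drawn. N2-N1 drops to a single bond, and C9-C7 drops to a double bond.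

The one changed group is the substituent on N8. The trifluoroacetyl member has a trifluoroacetyl group there, attached through its carbonyl carbon; the 4-bromophenyl member has a 4-bromophenyl group, attached through a ring carbon. On both sides of each reaction, the group sits directly on N8, an atom whose bonds change. On the right-hand side, that N8 is the ring nitrogen bonded to C7. The fluorines and the bromine are further off.

One definition serves both members: right-hand side less left-hand side, taken between the separate, relaxed molecules of the two sides; structures are not part of the comparison: reactants and products are those of B3LYP-D3(BJ)/def2-SVP, and so are the harmonic frequencies; the level B3LYP-D3(BJ)/def2-SVP and the gas phase are common to the four reaction energies; reaction energies are ranked with their signs, the more negative being the lower, and not ranked at 1.0 kcal/mol or less apart; in the zero-point-corrected energy each molecule's electronic energy is raised by the zero-point energy of its harmonic vibrations.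

The trifluoroacetyl member's reaction energy in electronic energy amounts to -69.6 kcal/mol, the 4-bromophenyl member's to -71.6 kcal/mol: a difference of 2.0 kcal/mol, and the 4-bromophenyl member lies lower.

In the zero-point-corrected energy the trifluoroacetyl member shows a reaction energy of -65.6 kcal/mol, the 4-bromophenyl member one of -67.7 kcal/mol; the difference comes to 2.1 kcal/mol, and the lower value belongs to the 4-bromophenyl member.

The 4-bromophenyl member's reaction energy less the trifluoroacetyl member's equals the energy of an exchange on paper, in which the 4-bromophenyl member's reaction runs forwards and the trifluoroacetyl member's backwards.

From electronic energy to the zero-point-corrected energy, +4.0 kcal/mol is the shift of the trifluoroacetyl member's reaction energy and +3.9 kcal/mol that of the 4-bromophenyl member's; the difference between the two changes by 0.1 kcal/mol, from -2.0 kcal/mol to -2.1 kcal/mol.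

Within the class (570 counted pairs from 377 reactions), a reaction energy shifts by 4.0 kcal/mol in the median, a difference by 0.2 kcal/mol (sizes only); eight in ten differences change by 0.4 kcal/mol at most; 447 pairs can be ranked in electronic energy, and in the zero-point-corrected energy the ranking is unchanged in 431, reversed in none and lost, as too close, in 16; that count includes this pair.

For one more pair from the class, estimate the difference in the zero-point-corrected energy by the one in electronic energy; eight times out of ten the two lie within 0.4 kcal/mol; of the 447 ranked pairs the ranking survives in 431; single reaction energies are shifted at least twice as much, 4.0 kcal/mol against 0.2 kcal/mol in the median; the counts compare one setting with the other and give no verdict on the harmonic treatment.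

In this pair the difference changes by 0.1 kcal/mol, within the rule's 0.4 kcal/mol; in electronic energy as in the zero-point-corrected energy, the lower reaction energy belongs to the 4-bromophenyl member.

How often such an estimate holds was counted on some computed cases of the class; for further cases it may hold less often.

On the same geometries the more reliable ωB97M-V/def2-TZVP gives electronic reaction energies of -66.9 kcal/mol for the trifluoroacetyl member and -71.5 kcal/mol for the 4-bromophenyl member.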